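At the reactant end of the path the molecule is the diazo ketone `[N-:5]=[N+:4]=[CH:6][C:8](=O)[CH2:2]CCc1ccccc1`, and every bond stands as drawn. Its carbonyl carbon C8 is bound to the oxygen, to the methylene carbon C2 and to the diazo carbon C6. C6 bears one hydrogen and is double-bonded to N4, which carries a formal plus charge, while the terminal N5 carries a formal minus charge. C2 carries a chain of two further methylene groups that ends in a six-membered phenyl ring.

The whole change, with labels on the reacting atoms, is `O=[C:8]([CH:6]=[N+:4]=[N-:5])[CH2:2]CCc1ccccc1>>[N:5]#[N:4].O=[C:8]=[CH:6][CH2:2]CCc1ccccc1`. The step drawn here, read from left to right, is a Wolff rearrangement.

A comparison of the two sides gives the list of changes. C6-N4 breaks, and N4 and N5 leave as molecular nitrogen, `[N:5]#[N:4]`, in which N4-N5 is a triple bond. C2-C8 breaks and C2-C6 forms, so the methylene carbon C2 moves from C8 to C6. C8-C6 rises to a double bond, and the organic product is the ketene `O=[C:8]=[CH:6][CH2:2]CCc1ccccc1`, in which C8 has double bonds to the oxygen and to C6. Two bonds break and one forms, then, while the chain beyond C2 and the phenyl ring appear in the same form on both sides.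

Four questions stand open. How high is the barrier? Where on the path does the transition state lie? Do the bonds change together or one after the other? Does the path pass through an intermediate?

Lengths and bond orders measure the changes along the way, and the bond orders are of Wiberg's kind, in the IAO basis. For the heights along the way, energies are given in electronic energy at B3LYP-D3(BJ)/def2-SVP in the gas phase, unless something else is named, and a barrier is counted from the minimum at the reactant end of the path. The bonds to watch are C6-N4, the link to the leaving nitrogen, and C2-C8 and C2-C6, the old and the new link of the migrating carbon.

At 26% of the stretch of the path in which the bonds change the electronic energy at B3LYP-D3(BJ)/def2-SVP in the gas phase is 41.7 kcal/mol above the minimum at the reactant end of the path, with C2-C6 at 2.38 Å (bond order 0.07), C2-C8 at 1.56 Å (0.89), C6-N4 at 1.98 Å (0.43).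

The top of the climb comes next. The transition state lies at 40% of the stretch of the path in which the bonds change, and judged by how far the bond changes have come, the transition state is central. At that saddle point the calculation places a barrier in electronic energy above the minimum at the reactant end of the path at B3LYP-D3(BJ)/def2-SVP in the gas phase that comes to 43.6 kcal/mol. Energies taken anew on these geometries give a barrier in electronic energy above the minimum at the reactant end of the path at ωB97M-V/def2-TZVP//B3LYP-D3(BJ)/def2-SVP in the gas phase that comes to 33.2 kcal/mol.

The sequence of the bond changes is the next matter. Along the stretch in question, along the path C6-N4 changes before C2-C6, and along the path C6-N4 changes before C2-C8. C6-N4 is half changed at 17% of the stretch of the path in which the bonds change. C2-C8 is half changed at 62% of that stretch, and C2-C6 is half changed at 65% of that stretch. C6-N4 is further along than C2-C6 at the transition state, and at the transition state, C2-C8 and C2-C6 are about equally far along. As for an intermediate, the path has a single stage.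

The next place to look is C2, the carbon shared by C2-C8 and C2-C6, together with the distance from C6 to N4 on the far side of the saddle point.

At 74% of the stretch of the path in which the bonds change the electronic energy at B3LYP-D3(BJ)/def2-SVP in the gas phase is 27.7 kcal/mol above the minimum at the reactant end of the path, with C2-C6 at 1.89 Å (bond order 0.63), C2-C8 at 1.93 Å (0.30), C6-N4 at 2.71 Å (0.01). At 74% of that stretch the path is not yet at its end: the energy there lies 48.9 kcal/mol above the minimum at the product end of the path. For the whole step the calculation gives a -21.2 kcal/mol reaction energy in electronic energy between the minima at the two ends of the path at B3LYP-D3(BJ)/def2-SVP in the gas phase. With the geometries unchanged, a better level, ωB97M-V/def2-TZVP, gives this step a reaction energy of -30.8 kcal/mol.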